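Look at what hangs on the ring of `O=[C:7]1[NH:8][CH:5](O)[CH2:3]1`: C7 carries a carbonyl oxygen, N8 carries one hydrogen, C5 carries a hydroxy group and one hydrogen, and C3 is a methylene carbon with two hydrogens. The reaction as drawn is `O=[C:7]1[NH:8][CH:5](O)[CH2:3]1>>[H]/[N:8]=[CH:5]/O.O=[C:7]=[CH2:3]`. Steps of two public data sets, computed anew, with the same pattern of forming, breaking and order-changing bonds between the same elements make up its class.

What is this molecule, then? You are looking at a beta-lactam: a ring of four atoms, C7, N8, C5 and C3, with the amide unit of C7 and N8 built into it. Each ring atom has two ring neighbours, so N8 is bonded to C7 and C5, and C3 is bonded to C5 and C7. The hydroxy group stands on C5, one neighbour of the ring nitrogen, and the carbonyl carbon C7 is its other neighbour. C3 lies between those two carbons, and each of them bears oxygen. No other substituent sits on the ring, and the reactant and both products are neutral as drawn.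

Which bonds change? C5-C3 breaks and N8-C7 breaks, and you can see that these two bonds stand opposite each other in the ring. The other two ring bonds stay in place and change their order: C3-C7 rises to a double bond, and C5-N8 rises to a double bond. What comes out? The ring is gone. C3 and C7 now make up ketene, `[CH2:3]=[C:7]=O`, with C7 still bearing its oxygen, while C5 and N8 make up formimidic acid, `[H]/[N:8]=[CH:5]/O`, with the hydroxy group still on C5 and the hydrogen still on N8.

On geometries from B3LYP-D3(BJ)/def2-SVP throughout: electronic energies in the gas phase, with barriers from the minimum at the reactant end of the path. 57.6 kcal/mol at M06-2X/def2-TZVP, 58.2 kcal/mol at ωB97M-V/def2-TZVP: this step's barrier moves by +0.6 kcal/mol between the two. In its class, 85 steps computed alike, the same change comes to +0.6 kcal/mol in the median and to between -0.3 kcal/mol and +1.7 kcal/mol in eight of ten: this step lies inside that span. What to allow for on a next step of this class computed alike: 1.1 kcal/mol around the barrier at M06-2X/def2-TZVP with the class's median added, as in eight of ten or more of these steps. For this step the sum is 58.2 kcal/mol and the barrier at ωB97M-V/def2-TZVP 58.2 kcal/mol: 0.0 kcal/mol apart, within the allowance; without the median added the miss is 0.6 kcal/mol; this step is one of the 85 steps counted.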